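Notes on one cycloaddition, reaction first: `C/[N+:6]([CH2-:1])=[CH:5]\C#N.NC(=O)[CH:8]=[CH2:2]>>C[N:6]1[CH2:1][C@@H:8](C(N)=O)[CH2:2][C@@H:5]1C#N`. Groups before anything else. In the first reactant, N6 stands in the middle of a three-atom chain and carries a methyl group and a formal plus charge. On one side of it is C1, an unsubstituted methylene end with a formal minus charge. On the other side is C5, joined to N6 by a drawn double bond and carrying one hydrogen and the cyano group. So the two ends of the chain differ: C1 has no substituent, and C5 has the cyano group. The second reactant is a terminal alkene with the same kind of contrast. C2 is the unsubstituted methylene end, and C8 carries one hydrogen and the primary amide group.

Now the connectivity of the product. It is a five-membered ring that runs N6, C1, C8, C2, C5 and back to N6, and N6 keeps its methyl group. Reading round the ring gives the new links: C5-C2 forms and C1-C8 forms, in the same step. Note the pairing. The unsubstituted end C1 bonds to the amide-bearing C8, and the cyano-bearing C5 bonds to the unsubstituted C2. So C2 stands between the two substituted ring carbons, and the cyano and amide groups sit on ring carbons that are not neighbours. C2-C8 and C5-N6 each drop to a single bond. The product as drawn bears no formal charges, and C8 and C5 are drawn as stereocentres. The cyano and amide groups themselves stay as drawn.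

Now the energies. Energies are electronic, at B3LYP-D3(BJ)/def2-SVP; the barrier is counted from the complex of the two partners; each number in a solvent rests on single points at the gas-phase geometries and is set against the gas phase; 0.5 kcal/mol or less counts as about the same. In the calculation, the exo saddle point of this step, with the amide carbonyl s-cis to the reacting C2-C8 double bond, has a barrier of 1.6 kcal/mol in the gas phase. Acetonitrile raises the barrier by 0.8 kcal/mol in the conductor-like model and raises it by 0.9 kcal/mol in SMD. Toluene raises the barrier by 0.3 kcal/mol in the conductor-like model and raises it by 0.4 kcal/mol in SMD: both count as about the same as in the gas phase. Between the two solvents in the conductor-like model the barrier differs by 0.5 kcal/mol, which counts as about the same. By charge is meant the IAO charge. The labelled atoms are C1, N6 and C5 of the first reactant and C8 and C2 of the alkene, and at them C5-C2 and C1-C8 form, and C2-C8 and C5-N6 each drop to a single bond. The labelled atoms bear about as much charge, whatever its sign, at the transition state as at the reactant end of the path. In every 100 steps computed alike whose labelled atoms bear about as much charge, signs aside, at the transition state, acetonitrile in the conductor-like model lowers the barrier in 54, raises it in 13 and leaves it about the same in 33: this step belongs to the 13 with the higher barrier; in SMD acetonitrile raises this step's barrier.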